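Start with the ring of reacting atoms: at the saddle point of `c1ccc([N+:1](=[CH2:9])[O-:8])cc1.C/[CH:3]=[CH:5]/C>>C[C@H:3]1[CH2:9][N:1](c2ccccc2)[O:8][C@@H:5]1C` you have a ring of five atoms, C9, N1, O8, C5 and C3. The step drawn here, read from left to right, is a 1,3-dipolar cycloaddition of a nitrone to an alkene. What can you read off the drawing? On the left, C9 is a methylene end with a double bond to N1. N1 carries the phenyl ring and a formal positive charge, and O8, bonded to N1, carries a formal negative charge. The other molecule has the double bond C3-C5, with a methyl group on each of these two carbons. Which bonds change? Two bonds form, C9-C3 and O8-C5. C9-N1 drops to a single bond, and C3-C5 drops to a single bond. On the right you find a neutral ring of five atoms, with the phenyl ring on N1 and a methyl group on each of C3 and C5.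

Where do the structures come from? The saddle point and the minima on both sides were optimised at B3LYP-D3(BJ)/def2-SVP, and every other level you meet here is a single point on those structures. Two questions are open. How high is the barrier at each level? And what does each level give for the whole step?

What follows is electronic energy at B3LYP-D3(BJ)/def2-SVP in the gas phase, with each barrier counted from the separated molecules, wherever nothing else is named. What does the geometry's own level say? The calculation gives a barrier of 3.8 kcal/mol at B3LYP-D3(BJ)/def2-SVP in the gas phase, in electronic energy, above the separated molecules. For the whole step, you get a reaction energy of -37.5 kcal/mol at B3LYP-D3(BJ)/def2-SVP in the gas phase, in electronic energy, between the separate, relaxed molecules of the two sides.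

Now turn to M06-2X/def2-TZVP. This single point yields a barrier of 10.3 kcal/mol at M06-2X/def2-TZVP//B3LYP-D3(BJ)/def2-SVP in the gas phase, in electronic energy, above the separated molecules. The whole step comes out with a reaction energy of -38.8 kcal/mol at M06-2X/def2-TZVP//B3LYP-D3(BJ)/def2-SVP in the gas phase, in electronic energy, between the separate, relaxed molecules of the two sides. What is the shift against the geometry's own level? From B3LYP-D3(BJ)/def2-SVP to M06-2X/def2-TZVP//B3LYP-D3(BJ)/def2-SVP the barrier, counted from the separated molecules, rises by 6.5 kcal/mol; both barriers are in electronic energy in the gas phase.

And the last level, ωB97X-D/def2-TZVP? Here you have a barrier of 11.1 kcal/mol at ωB97X-D/def2-TZVP//B3LYP-D3(BJ)/def2-SVP in the gas phase, in electronic energy, above the separated molecules. For the whole step, this single point brings a reaction energy of -37.6 kcal/mol at ωB97X-D/def2-TZVP//B3LYP-D3(BJ)/def2-SVP in the gas phase, in electronic energy, between the separate, relaxed molecules of the two sides. Once again, what is the shift? From B3LYP-D3(BJ)/def2-SVP to ωB97X-D/def2-TZVP//B3LYP-D3(BJ)/def2-SVP the barrier, counted from the separated molecules, rises by 7.3 kcal/mol; both barriers are in electronic energy in the gas phase.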